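`C1CC[CH:4]=[N+:1]([O-:2])C1.COC[C:5]#[N:8]`

Five atoms make up the ring in which the bonds change: C4, N1, O2, C5 and N8. A sceptic starts from what is drawn. The reaction as drawn is `C1CC[CH:4]=[N+:1]([O-:2])C1.COC[C:5]#[N:8]>>COC[C:5]1=[N:8][C@@H:4]2CCCC[N:1]2[O:2]1`.

As drawn, from left to right, this step is a 1,3-dipolar cycloaddition of a nitrone to a cyano group.

Read the left side atom by atom. In `[O-:2][N+:1]1=[CH:4]CCCC1` a six-membered ring holds N1 and C4, joined by a double bond; N1 carries the formal positive charge, and O2, bonded to N1 alone, carries the formal negative one. C4 bears one hydrogen. The other molecule, `COC[C:5]#[N:8]`, has a triple bond between C5 and N8, and C5 is joined to a methylene carbon that leads through an ether oxygen to a methyl group.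

Now the right side, `COC[C:5]1=[N:8][C@@H:4]2CCCC[N:1]2[O:2]1`. C4 is bonded to N8, and O2 is bonded to C5. Those are the two bonds that form: C4-N8 and O2-C5. The atoms named at the start now stand in a closed ring of five, which shares C4-N1 with the six-membered ring. C4-N1 drops to a single bond. N8-C5 is drawn double on this side, where the left side has it triple. N1 and O2 carry no formal charge here. A drawing covers the two ends of the path; the stretch between them is for the calculation to show.

The ground rules for the numbers come next: here the level is B3LYP-D3(BJ)/def2-SVP in the gas phase, energies are told in electronic energy and a barrier is measured from the complex of the two partners, save where something else is named. The bond orders are of Wiberg's kind, in the IAO basis.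

How far apart do C4 and N8 stand, and O2 and C5, at a point on the climb, and what does that point cost? The point at 24% of the stretch of the path in which the bonds change has an electronic energy at B3LYP-D3(BJ)/def2-SVP in the gas phase of 10.3 kcal/mol above the complex of the two partners, with 2.40 Å for C4-N8 (bond order 0.10), 2.19 Å for O2-C5 (0.16).

Where, then, is the transition state? The transition state lies at 55% of the stretch of the path in which the bonds change.

How high does it stand? The calculation gives a barrier of 17.9 kcal/mol in electronic energy above the complex of the two partners at B3LYP-D3(BJ)/def2-SVP in the gas phase, and beside it stands a barrier of 19.1 kcal/mol in electronic energy above the complex of the two partners at ωB97M-V/def2-TZVP//B3LYP-D3(BJ)/def2-SVP in the gas phase.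

How far have the two forming bonds come by then? Early or late is judged here by the bond orders: on average the two forming bonds have come 43% of their way at the transition state (early under 40%, late over 60%), which makes it central; the place on the way, in per cent of the stretch, is a second measure.

What do C4-N8 and O2-C5 themselves show at that point, distance by distance? The point at 55% of the stretch of the path in which the bonds change has an electronic energy at B3LYP-D3(BJ)/def2-SVP in the gas phase of 17.9 kcal/mol above the complex of the two partners, with 2.06 Å for C4-N8 (bond order 0.39), 1.79 Å for O2-C5 (0.50).

The path goes on beyond the point at 55% of that stretch: the energy there is still 32.5 kcal/mol above the minimum at the product end of the path. The calculation gives a -14.6 kcal/mol reaction energy in electronic energy between the minima at the two ends of the path at B3LYP-D3(BJ)/def2-SVP in the gas phase.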